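Start with what the drawing can vouch for, and nothing beyond it. In `C/[N+:8]([O-:7])=[CH:5]/C1CC1` the carbon C5 carries a cyclopropyl ring and one hydrogen and is double-bonded to N8; N8 carries a methyl group and O7, with a formal positive charge on N8 and a formal negative charge on O7. In `COC[CH:9]=[CH2:1]` the alkene joins a methylene end, C1, to C9, and C9 carries one hydrogen and a methoxymethyl group. The step as drawn is `C/[N+:8]([O-:7])=[CH:5]/C1CC1.COC[CH:9]=[CH2:1]>>COC[C@H:9]1[O:7][N:8](C)[C@H:5](C2CC2)[CH2:1]1`. As drawn, from left to right, this step is a 1,3-dipolar cycloaddition of a nitrone to an alkene.

Two bonds must form, C5-C1 and O7-C9. The chain C5, N8, O7 supplies both ends; C1 and C9 are the two alkene carbons that meet them. C5-N8 drops to a single bond, and C1-C9 drops to a single bond. On the right, C5 still carries its cyclopropyl ring, C9 still carries the methoxymethyl group, and N8 keeps its methyl group and stands between O7 and C5. The new ring has five atoms, one oxygen and one nitrogen among them.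

Open for now: where the transition state lies, how high it stands, how far the forming bonds have come there. A sceptic asks for the terms first: the setting, unless another is named: electronic energy, B3LYP-D3(BJ)/def2-SVP, the gas phase, with a barrier measured from the complex of the two partners. Bond orders are Wiberg bond orders in the IAO basis and charges are IAO charges.

How far apart do C5 and C1 stand, and O7 and C9, at the opening of the stretch? 1% of the way along the stretch of the path in which the bonds change, the electronic energy at B3LYP-D3(BJ)/def2-SVP in the gas phase lies 4.9 kcal/mol above the complex of the two partners; C5-C1 measures 2.72 Å (bond order 0.05), O7-C9 measures 2.57 Å (0.06).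

Now the transition state: where does it lie? The transition state lies at 48% of the stretch of the path in which the bonds change. How high does it stand? The calculation gives a barrier of 16.4 kcal/mol above the complex of the two partners, in electronic energy at B3LYP-D3(BJ)/def2-SVP in the gas phase. Beside it stands a barrier of 19.8 kcal/mol above the complex of the two partners, in electronic energy at ωB97M-V/def2-TZVP//B3LYP-D3(BJ)/def2-SVP in the gas phase.

And how far have the two forming bonds come at that saddle point? At the transition state the two forming bonds stand, on average, at 39% of their change in bond order; under 40% counts as early and over 60% as late, so it is early; the per cent of the stretch measures something else, the place on the way. Along the path the bonds change in one stage.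

What do C5-C1 and O7-C9 measure beyond the transition state? 76% of the way along the stretch of the path in which the bonds change, the electronic energy at B3LYP-D3(BJ)/def2-SVP in the gas phase lies 4.4 kcal/mol above the complex of the two partners; C5-C1 measures 1.80 Å (bond order 0.80), O7-C9 measures 1.86 Å (0.66). At 76% of that stretch the path is not yet at its end: the energy there lies 25.2 kcal/mol above the minimum at the product end of the path. The calculation finds a reaction energy that comes to -20.8 kcal/mol between the minima at the two ends of the path, in electronic energy at B3LYP-D3(BJ)/def2-SVP in the gas phase.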